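`FC(F)(F)C[C:7](CC(F)(F)F)=[O+:2][O-:6].[NH3:1]`

Notes on this step, starting at the reacting carbon: two trifluoroethyl groups sit on C7, each joined to it through its methylene end, and the two groups are identical. The left side has two molecules. One is `FC(F)(F)C[C:7](CC(F)(F)F)=[O+:2][O-:6]`, neutral overall, with C7 double-bonded to O2, a formal plus charge on O2 and a formal minus charge on O6. The other is ammonia, `[NH3:1]`; H1 is the name used here for one of the three hydrogens on N1. The right side has one molecule, `FC(F)(F)C[C:7](CC(F)(F)F)([O:2][OH:6])[NH2:1]`. The whole step as drawn: `FC(F)(F)C[C:7](CC(F)(F)F)=[O+:2][O-:6].[NH3:1]>>FC(F)(F)C[C:7](CC(F)(F)F)([O:2][OH:6])[NH2:1]`.

As drawn, from left to right, this step is an addition of an N-H bond across a carbonyl oxide.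

Two bonds are new on the right: C7-N1 forms and O6-H1 forms. One bond is gone: N1-H1 breaks. C7-O2 drops to a single bond, and the formal charges on O2 and O6 are absent from the product as drawn. C7 has three bonded neighbours on the left and four on the right, N1 being the new one. N1 carries three hydrogens in ammonia and two in the product, where it is an amino group. O6 has no hydrogen on the left; on the right, O2, O6 and H1 make up a hydroperoxy group. The amino group and the hydroperoxy group share C7 as drawn.

Both reaction energies are taken between the separate, relaxed molecules of the two sides, the reactant side's energy being taken off the product side's; the level is B3LYP-D3(BJ)/def2-SVP in the gas phase, for geometries and harmonic frequencies too; the class is one in which two molecules become one; for the free energies every species is an ideal gas at 1 atm and 298.15 K; the entropy term is minus the temperature times the change of entropy, product side less reactant side, a plus sign for entropy lost. In electronic energy the reaction energy is -49.8 kcal/mol, in free energy -34.1 kcal/mol: this step's correction comes to +15.7 kcal/mol. Two molecules end as one, so free motion has turned into vibration: the entropy term alone comes to +12.6 kcal/mol; zero-point energy and thermal enthalpy account for the other +3.1 kcal/mol of the correction. Taking every class together, over 30,148 computed steps in which two molecules become one, none larger than 28 non-hydrogen atoms, the median correction is +18.1 kcal/mol, four in five from +16.0 kcal/mol to +19.8 kcal/mol; for a similar step of a class not counted here the rule by the count of molecules says: add 18.1 kcal/mol to its electronic reaction energy; margin 2.1 kcal/mol. The margin is too narrow for some kinds of joining, though, whose correction is only about 15 kcal/mol. In this one class 41 steps are counted: median correction +15.8 kcal/mol, four fifths of them between +13.9 kcal/mol and +17.2 kcal/mol; this step's own correction lies inside that range. With the class known, add 15.8 kcal/mol to a further step's electronic reaction energy to get the one in free energy, with a margin of 1.9 kcal/mol (how far that range reaches from its median: at least four in five of the counted steps stay within that margin); both margins are on the correction between the two kinds of energy, neither on the level's own error. For this step the estimate by the count of molecules is -31.7 kcal/mol, the computed value -34.1 kcal/mol: 2.4 kcal/mol away, outside the count's margin of 2.1 kcal/mol. With the class known, -49.8 kcal/mol plus 15.8 kcal/mol comes to -34.0 kcal/mol, which leaves 0.1 kcal/mol to the computed -34.1 kcal/mol, inside the class's margin of 1.9 kcal/mol; on this step the class's rule is the closer of the two.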